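Notes to self on this pair, starting from what is drawn. `C[N-:8][N+:4]#[C:1]c1ccc(F)cc1` has a fluorophenyl group on C1 and a methyl group on N8, with N4 between them. N4 carries the formal plus charge and N8 the formal minus charge. `c1csc([C:2]#[CH:7])c1` has a thienyl ring on C2 and a hydrogen on C7, and those two carbons share the triple bond.

The alkyne can go on in two orientations, and each one makes two new bonds. In the substituted carbon at nitrogen path, `C[N-:8][N+:4]#[C:1]c1ccc(F)cc1.c1csc([C:2]#[CH:7])c1>>C[n:8]1[n:4][c:1](-c2ccc(F)cc2)[cH:7][c:2]1-c1cccs1`, C1-C7 forms and N8-C2 forms, giving `Cn1nc(-c2ccc(F)cc2)cc1-c1cccs1`. In the substituted carbon at carbon path, `C[N-:8][N+:4]#[C:1]c1ccc(F)cc1.c1csc([C:2]#[CH:7])c1>>C[n:8]1[n:4][c:1](-c2ccc(F)cc2)[c:2](-c2cccs2)[cH:7]1`, C1-C2 forms and N8-C7 forms, giving `C[n:8]1[cH:7][c:2](-c2cccs2)[c:1](-c2ccc(F)cc2)[n:4]1`. Both products have a five-membered ring holding C1, N4, N8, C2 and C7. The neighbours are what differ. On the substituted carbon at nitrogen side, the thienyl ring on C2 stands next to the methyl group on N8, and the fluorophenyl group on C1 stands next to the hydrogen on C7. On the substituted carbon at carbon side, the fluorophenyl group on C1 stands next to the thienyl ring on C2, and the methyl group on N8 stands next to the hydrogen on C7. At the transition state of either path the reacting atoms form a ring of five atoms.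

The forecaster reasoned that the filled orbital of the fluorophenyl partner would have its largest lobe on C1. It reasoned that the empty orbital of the alkyne would have its largest lobe on C7, since the thienyl ring should shrink the coefficient on C2. The best orbital match should then pair C1 with C7 and N8 with C2. The forecaster thought that the two flat rings would get in each other's way beside a forming C1-C2 bond. It judged that thienyl beside methyl would be a much milder contact. The forecaster expected that the path forming C1-C7 and N8-C2 would have the lower barrier, with a clear gap to the other path.

The level is ωB97M-V/def2-TZVP//B3LYP-D3(BJ)/def2-SVP in the gas phase and the energies are given in electronic energy, unless something else is named; a barrier is counted from the separated molecules. As to the ordering of the two barriers, the blind forecast that the substituted carbon at nitrogen path would have the lower barrier does not hold: the barrier in electronic energy above the separated molecules at ωB97M-V/def2-TZVP//B3LYP-D3(BJ)/def2-SVP in the gas phase on the substituted carbon at nitrogen path, 6.7 kcal/mol, is higher than that on the substituted carbon at carbon path, 5.5 kcal/mol. The blind forecast of 2.5 kcal/mol for the gap by which the substituted carbon at nitrogen path would lie below the other, both barriers taken in electronic energy above the separated molecules at ωB97M-V/def2-TZVP//B3LYP-D3(BJ)/def2-SVP in the gas phase, came out 3.7 kcal/mol too large.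

In the calculation, the barrier in electronic energy above the separated molecules at ωB97M-V/def2-TZVP//B3LYP-D3(BJ)/def2-SVP in the gas phase of the substituted carbon at carbon path lies 1.2 kcal/mol below that of the substituted carbon at nitrogen path. The substituted carbon at carbon path is favoured over the substituted carbon at nitrogen path, of the paths computed. The levels tried differ in which path they name, and this verdict belongs to ωB97M-V/def2-TZVP.

Next, the transition states. Bond orders are Wiberg bond orders in the IAO basis and charges are IAO charges, at B3LYP-D3(BJ)/def2-SVP. The transition state is early in both paths. The two paths are about the same in the mean share of their change in bond order that the two forming bonds have made, the charge on C1, the charge on N8 and the synchronicity, all at the transition state.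

The alkyne carbons are the atoms to compare. The substituted carbon at nitrogen path shows C7 with a charge of -0.23 e at the transition state of the substituted carbon at nitrogen path and C2 with a charge of -0.05 e. The substituted carbon at carbon path shows C7 with a charge of -0.18 e at the transition state of the substituted carbon at carbon path and C2 with a charge of -0.08 e.

For the products, the reaction energy in electronic energy between the separate, relaxed molecules of the two sides at ωB97M-V/def2-TZVP//B3LYP-D3(BJ)/def2-SVP in the gas phase on the substituted carbon at nitrogen path, -114.2 kcal/mol, and that on the substituted carbon at carbon path, -113.6 kcal/mol, are about the same.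

One more look, at the method behind the geometries: the barrier in electronic energy above the separated molecules at B3LYP-D3(BJ)/def2-SVP in the gas phase on the substituted carbon at nitrogen path, 2.3 kcal/mol, and that on the substituted carbon at carbon path, 1.6 kcal/mol, are about the same.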